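Let us put on the board what the forecaster could see, and what not. It had the drawn reactant `[CH3:9][C@@H:6](CO)NC=O`, the two products `C=C(CO)N[CH+][O-]` and `[H][H]`, the list of bonds that change, and the method. It had no number from the calculation.

We read the drawing ourselves. C6 carries the formamide nitrogen, the hydroxymethyl group, the methyl carbon C9 and the hydrogen H6. H9 is a hydrogen on C9. C9-H9 breaks, C6-H6 breaks, and H9-H6 forms. The four reacting atoms close a ring of four at the transition state, and dihydrogen leaves.

Now the forecaster's reasoning. The forecaster argued that in such a four-membered array the forming bond between the two hydrogens would compensate poorly for the two bonds to carbon that are being given up. It reasoned that barriers of this kind in plain hydrocarbons are among the steepest in thermal chemistry. The forecaster thought that the nitrogen lone pair next to C6 would make H6 somewhat hydridic and would steady positive character at C6. It also expected the conjugated product to help a little, so that the barrier should come out somewhat under the hydrocarbon case. For the geometry, the forecaster pictured H6 moving toward H9, with C9-H9 clearly stretched and the two hydrogens already close to their separation in free dihydrogen. The forecaster concluded that a new bond so close to complete, beside two old bonds largely given up, should put the transition state late.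

We turn to the geometry that the calculation gives. The starting point has a C9-H9 distance of 1.10 Å at the reactant end of the path and a C6-H6 distance of 1.11 Å. At the saddle point the calculation gives lengths of 1.13 Å for H9-H6 and 1.52 Å for C9-H9 and 1.58 Å for C6-H6 at the transition state. The hydrogen molecule ends with an H9-H6 distance of 0.76 Å at the product end of the path. The saddle point has a single imaginary frequency of 2197i cm-1.

How far has each bond come? A word on definitions: bond orders are Wiberg bond orders in the IAO basis and charges are IAO charges, at B3LYP-D3(BJ)/def2-SVP. By that count, C9-H9 stands at 77% of its change in bond order at the transition state, and C6-H6 stands at 67% of its change in bond order. For the new bond, H9-H6 stands at 19% of its change in bond order. Over the whole set, on average the three forming and breaking bonds stand at 54% of their change in bond order.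

And the hydridic picture of H6? The calculation gives a charge of 0.13 e on H6 at the reactant end of the path and a charge of -0.15 e on H6 at the transition state. For its partner it gives a charge of 0.14 e on H9 at the reactant end of the path and a charge of 0.29 e on H9 at the transition state.

Now we need the energy, and its convention: unless something else is named, an energy here is an electronic energy at M06-2X/def2-TZVP on geometries from B3LYP-D3(BJ)/def2-SVP in the gas phase, and a barrier is counted from the minimum at the reactant end of the path. The calculation gives a 118.4 kcal/mol barrier in electronic energy above the minimum at the reactant end of the path at M06-2X/def2-TZVP//B3LYP-D3(BJ)/def2-SVP in the gas phase. Across the step it gives a reaction energy of 34.0 kcal/mol in electronic energy between the minima at the two ends of the path at M06-2X/def2-TZVP//B3LYP-D3(BJ)/def2-SVP in the gas phase.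

That leaves the items one by one. On the height of the climb: the blind forecast of 105.0 kcal/mol for the barrier in electronic energy above the minimum at the reactant end of the path at M06-2X/def2-TZVP//B3LYP-D3(BJ)/def2-SVP in the gas phase came out 13.4 kcal/mol too low. On the separation of the two hydrogens: the blind forecast of 0.95 Å for H9-H6 at the transition state came out 0.18 Å too short. On the methyl bond to hydrogen: the forecast of 1.55 Å for C9-H9 came out 0.03 Å too long, which counts as a hit. On the place of the saddle point along the path: the blind forecast that the transition state would be late does not hold: the saddle point is central.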